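Which bonds change in the step `[CH:2]#[N+:8][CH2-:4].CC(=O)N(C)[C:9](C)=[CH2:3]>>CC(=O)N(C)[C@:9]1(C)[CH:2]=[N:8][CH2:4][CH2:3]1`, and what barrier does the calculation give for it?

In the nitrile ylide `[CH:2]#[N+:8][CH2-:4]`, the end carbon C2 bears one hydrogen and is triply bonded to N8, which carries a formal positive charge. The other neighbour of N8 is C4, a methylene carbon with a formal negative charge. Hydrogen alone sits on these two carbon ends of the three-atom chain. In the alkene `CC(=O)N(C)[C:9](C)=[CH2:3]`, C3 is a terminal methylene carbon, doubly bonded to C9. C9 carries a methyl group and an amide nitrogen, and that nitrogen in turn carries a methyl group and an acetyl group.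

The step drawn here, read from left to right, is a 1,3-dipolar cycloaddition of a nitrile ylide to an alkene.

The two carbon ends of the chain meet the two alkene carbons. C2 joins the substituted carbon C9, and the new bond C2-C9 forms. C4 joins the methylene carbon C3, and the new bond C4-C3 forms. The C9-C3 bond drops to a single bond. The carbon-nitrogen triple bond of the chain becomes a double bond, and the formal charges on N8 and C4 are gone. The product `CC(=O)N(C)[C@:9]1(C)[CH:2]=[N:8][CH2:4][CH2:3]1` holds a new five-membered ring of C9, C2, N8, C4 and C3. In it, C2 keeps its one hydrogen and carries the ring's carbon-nitrogen double bond, C3 and C4 are ring methylene carbons, and C9 bears C2, C3, its methyl group and the amide nitrogen, drawn with a defined configuration.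

Both barriers are electronic energies in the gas phase, counted from the separated molecules, on geometries from B3LYP-D3(BJ)/def2-SVP. This step's barrier reads 7.8 kcal/mol at B3LYP-D3(BJ)/def2-SVP and 10.6 kcal/mol at ωB97M-V/def2-TZVP, a move by +2.8 kcal/mol. Among the 102 steps of its class computed alike the median move is +2.7 kcal/mol; between +2.2 kcal/mol and +3.2 kcal/mol lie eight of ten: this step lies inside that span. A next step of this class computed alike: its barrier at B3LYP-D3(BJ)/def2-SVP plus the class's median, give or take 0.5 kcal/mol, is what to expect at ωB97M-V/def2-TZVP: it held in eight of ten or more of these steps. Held against this step: the sum, 10.5 kcal/mol, lies 0.1 kcal/mol from the barrier at ωB97M-V/def2-TZVP, 10.6 kcal/mol: inside the allowance.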